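How high is the barrier of this step? I write it out and read it.

`CC(C)(C[C@@](O)(Cn1ccc(=O)c2ccccc21)C(F)(F)F)c1c[cH:1][c:6](F)[cH:11][c:7]1[O:4][CH2:9][CH:5]=[CH2:2]>>CC(C)(C[C@@](O)(Cn1ccc(=O)c2ccccc21)C(F)(F)F)C1=C[CH:1]=[C:6](F)[C@@H:11]([CH2:2][CH:5]=[CH2:9])[C:7]1=[O:4]`

The reaction is the Claisen rearrangement of an allyl aryl ether.

I take the left side. O4 sits on the ring carbon C7 and carries the chain C9, C5, C2, with a double bond between C5 and C2. C7 has two ring neighbours. One bears the quaternary carbon with its two methyl groups and the long side chain. The other is C11, which holds a hydrogen. C11 is bonded to C6, which bears the fluorine, and C6 is bonded to C1.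

Now the right side. C2-C11 forms and C9-O4 breaks: one bond made, one lost. C11 keeps its hydrogen and is a saturated ring carbon in the product. O4-C7 rises to a double bond, C5-C9 rises to a double bond, and C6-C1 becomes a double bond. C2-C5 falls to a single bond, as do C7-C11 and C11-C6.

How long are the two drawn bonds at the transition state? In the reactant I find a C9-O4 length of 1.43 Å at the path's reactant end. In the product I find C2-C11 of length 1.56 Å at the path's product end. The saddle point shows 2.16 Å for C2-C11 and 2.05 Å for C9-O4 at the transition state.

What bond orders go with those lengths? The bond orders are of Wiberg's kind, by GFN2-xTB. For the two drawn bonds I read C2-C11 with a bond order of 0.34 in the transition structure and C9-O4 with a bond order of 0.34. At the oxygen I read O4-C7 with a bond order of 1.41. In the chain I read C5-C9 with a bond order of 1.46 and C2-C5 with a bond order of 1.47. Around the ring I read C7-C11 with a bond order of 1.21, C11-C6 with a bond order of 1.24 and C6-C1 with a bond order of 1.53.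

Now the energy. For the energies, the measure is gas-phase electronic energy, from the reactant-side minimum, if nothing else is said. The neural network potential OrbMol v2 produced both geometries and energies. The computation shows a barrier that comes to 38.6 kcal/mol. A single initial conformer underlies the barrier.

And where does the step finish? It closes with a reaction energy of 7.0 kcal/mol between the path's two minima. The potential mimics ωB97M-V/def2-TZVPD. To match DFT on similar steps, the energy of the saddle point was lowered by three tenths of a kcal/mol.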